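The question: in the step `COc1cccc(-c2cc[c:5]([N:4]=[N+:6]=[N-:2])[n:7]c2)c1>>COc1cccc(-c2cc[c:5]3[n:4][n:6][n:2][n:7]3c2)c1`, how high is the barrier, how long is the new bond N7-N2 at the transition state, and where on the path does that transition state stand?

The forecaster reasoned that the terminal azide nitrogen N2 would swing toward the ring nitrogen N7 and that a new nitrogen-nitrogen bond would form. The step drawn here, read from left to right, is an azide-tetrazole ring closure. On the left, C5 of the six-membered ring carries the azide chain N4, N6, N2, and N7 is the ring atom bonded to C5. On the right, N7-N2 closes a new bond. The product holds a five-membered ring of four nitrogens and one carbon, fused to the six-membered ring, which still bears the aryl group with its methoxy group. Both sides have the same atoms.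

The forecaster expected the azide to rotate until N2 pointed toward N7, and it expected the chain to bend out of its nearly linear shape. It reasoned that the barrier should stay within reach because the ring would close in one concerted move. The forecaster judged that the nitrogens would be well positioned once the azide had rotated. The forecaster assumed that the aryl group would neither strongly enrich nor strongly deplete the lone pair on N7. The forecaster inferred a figure for the gas-phase barrier from these points, with the conformational cost folded in. The forecaster argued that much of the barrier would come from bending the azide and disturbing the pyridine ring before substantial bonding developed. It expected N7-N2 to be still long at the transition state for that reason. The forecaster concluded that the geometry would lie between the two minima, so that the transition state would be central.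

Now the calculation. For the energies, the level is ωB97M-V/def2-TZVP//B3LYP-D3(BJ)/def2-SVP in the gas phase and the energies are given in electronic energy, unless something else is named; a barrier is counted from the reactant at its lowest located minimum. The path has a single stage, and its saddle point has a single imaginary frequency of 264i cm-1. The ring closure comes with a -4.5 kcal/mol reaction energy in electronic energy between the separate, relaxed molecules of the two sides at ωB97M-V/def2-TZVP//B3LYP-D3(BJ)/def2-SVP in the gas phase.

How high is the climb to the saddle point? On the geometries optimised at B3LYP-D3(BJ)/def2-SVP, the saddle point's and those of the minima on both sides, the barrier in electronic energy above the reactant at its lowest located minimum in the gas phase comes to 20.6 kcal/mol at B3LYP-D3(BJ)/def2-SVP, 21.2 kcal/mol at M06-2X/6-31G(d), 23.6 kcal/mol at M06-2X/def2-TZVP, 20.0 kcal/mol at PBE0-D3(BJ)/def2-TZVP and 20.2 kcal/mol at ωB97M-V/def2-TZVP. The blind forecast of 24.0 kcal/mol for the barrier in electronic energy above the reactant at its lowest located minimum at ωB97M-V/def2-TZVP//B3LYP-D3(BJ)/def2-SVP in the gas phase was 3.8 kcal/mol too high.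

Next, the continuum models. Going from the gas phase to the SMD (solvation model based on density) continuum model of acetonitrile at B3LYP-D3(BJ)/def2-SVP, in electronic energy, lowers the barrier, counted from the reactant at its lowest located minimum, by 2.1 kcal/mol. Going from the gas phase to the SMD (solvation model based on density) continuum model of toluene at B3LYP-D3(BJ)/def2-SVP, in electronic energy, lowers the barrier, counted from the reactant at its lowest located minimum, by 1.4 kcal/mol.

Now the new bond at the saddle point. The calculation has N7-N2 measuring 1.98 Å at the transition state, and the path ends with N7-N2 measuring 1.35 Å at the product end of the path. The blind forecast of 2.05 Å for N7-N2 at the transition state was 0.07 Å too long, which counts as a hit.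

What remains is how far the electrons and bonds have moved. Here by bond order is meant the Wiberg bond order in the IAO basis, by charge the IAO charge, at B3LYP-D3(BJ)/def2-SVP. The ring nitrogen has a charge of -0.31 e on N7 at the reactant end of the path, then a charge of -0.18 e on N7 at the transition state. The azide end has a charge of -0.13 e on N2 at the reactant end of the path, then a charge of -0.07 e on N2 at the transition state. The three bonds on the list of changes show an N7-N2 bond order of 0.45, a C5-N4 bond order of 1.18 and an N6-N2 bond order of 2.09. N7-N2 stands at 37% of its change in bond order. The blind forecast that the transition state would be central does not hold: the transition state is early.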